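Let us start with what we can read off the board. We have the fluoro ketene `O=[C:5]=[CH:1]F` and the bromo ketene `O=[C:5]=[CH:1]Br`, each meeting the aldehyde `C[CH:8]=[O:7]`. On the ketene, C1 carries a hydrogen and the halogen, and a double bond joins it to C5. On the aldehyde, C8 carries a methyl group and a hydrogen, and a double bond joins it to O7. C1-C8 forms and C5-O7 forms. C1-C5 drops to a single bond, and C8-O7 drops to a single bond. The product as drawn is a four-membered lactone, `C[C@@H:8]1[O:7][C:5](=O)[C@@H:1]1F` in one member and `C[C@@H:8]1[O:7][C:5](=O)[C@@H:1]1Br` in the other. The one change is the halogen, and it sits directly on C1, an atom that gains a bond.

From these structures alone the forecaster reasoned that O7 would attack C5 first and push negative charge onto C1. It reasoned that the lone pairs of fluorine would repel that charge. The forecaster argued that bromine would spread the charge over its diffuse electron cloud. It reasoned, mistakenly, that the carbon-bromine antibonding orbital would accept density from C1; with bromine on C1 itself, that orbital is orthogonal to the one that would hold the charge. Bromine would pay something for its size when C1-C8 closed beside the methyl group, but the forecaster judged that cost to be outweighed. The forecaster concluded that the bromo ketene would react through the lower barrier, and it guessed a gap between the two.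

Unless something else is named, an energy here is an electronic energy at ωB97M-V/def2-TZVP on geometries from B3LYP-D3(BJ)/def2-SVP in the gas phase, and a barrier is counted from the separated molecules. Now the order of the two members. The blind forecast that the bromo member would have the lower barrier does not hold: the barrier in electronic energy above the separated molecules at ωB97M-V/def2-TZVP//B3LYP-D3(BJ)/def2-SVP in the gas phase for the bromo member, 19.6 kcal/mol, is higher than that for the fluoro member, 12.8 kcal/mol. In the calculation, the barrier in electronic energy above the separated molecules at ωB97M-V/def2-TZVP//B3LYP-D3(BJ)/def2-SVP in the gas phase of the bromo member lies 6.8 kcal/mol above that of the fluoro member. The blind forecast of 1.5 kcal/mol for the gap by which the bromo member would lie below the other, both barriers taken in electronic energy above the separated molecules at ωB97M-V/def2-TZVP//B3LYP-D3(BJ)/def2-SVP in the gas phase, came out 8.3 kcal/mol too large.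

Now we look at the transition state of each member. By bond order is meant the Wiberg bond order in the IAO basis, at B3LYP-D3(BJ)/def2-SVP. We ask how far C1-C8 has come, on the halogen's own carbon, and then C5-O7, at the neighbouring carbon. The two members are about the same in the mean share of their change in bond order that the two forming bonds have made, the share of its change in bond order that C1-C8 has made, the share of its change in bond order that C5-O7 has made and the synchronicity, all at the transition state. And the position along the path? The transition state is early in both members.

Where does the step end? The reaction energy in electronic energy between the separate, relaxed molecules of the two sides at ωB97M-V/def2-TZVP//B3LYP-D3(BJ)/def2-SVP in the gas phase for the bromo member, -36.5 kcal/mol, is higher than that for the fluoro member, -45.3 kcal/mol.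

Last we take the barriers from the calculation that made the geometries, where the barrier in electronic energy above the separated molecules at B3LYP-D3(BJ)/def2-SVP in the gas phase for the fluoro member, 9.1 kcal/mol, is lower than that for the bromo member, 15.7 kcal/mol.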